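`N[CH-:5][NH+:4]=[CH2:6].O[CH3:1]`

The amino group sits on C5, a carbon with a formal negative charge. Next to C5 stands N4, which bears a formal positive charge and a double bond to the methylene carbon C6. The hydroxyl group sits on C1, which also bears H1. Partner A is `[CH2:6]=[NH+:4][CH-:5]N`, which bears N4, C5 and C6, and partner B is `[CH3:1]O`, which bears C1 and H1. Two bonds must form, C5-H1 and C1-C6, and C1-H1 breaks, while C6-N4 drops to a single bond. The atoms C5, N4, C6, C1 and H1 form a ring of five atoms at the transition state.

The forecaster reasoned that C5 should take H1 from C1 and that C1 should bond to C6. The forecaster argued that a carbon-hydrogen sigma bond should be a poor partner for such an addition. Neutralising the charges should provide a strong driving force, but breaking the carbon-hydrogen bond should cost energy. The forecaster judged the barrier from the balance of the two. The forecaster expected the hydrogen transfer to lead, because C5 should be the most reactive site. H1 should stand roughly midway between C1 and C5. C1-C6 should still be long at that point and should form mainly after the transition state. C5-H1 should therefore be further along in bond order than C1-C6.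

The optimised structure has 1.33 Å for C5-H1 and 2.60 Å for C1-C6 and 1.49 Å for C1-H1 at the transition state. On the C5-H1 distance, the forecast of 1.40 Å for C5-H1 came out 0.07 Å too long, which counts as a hit. The forecast of 2.25 Å for C1-C6 came out 0.35 Å too short. Bond orders are Wiberg bond orders in the IAO basis and charges are IAO charges, at B3LYP-D3(BJ)/def2-SVP. The bond order of C5-H1 at the transition state, 0.53, is larger than that of C1-C6, 0.33. The blind forecast that C5-H1 would be further along than C1-C6 at the transition state holds: at the transition state, C1-C6 is less advanced than C5-H1. C5-H1 stands at 57% of its change in bond order at the transition state, and C1-H1 stands at 56% of its change in bond order. For the new carbon-carbon bond, C1-C6 stands at 34% of its change in bond order. Around N4, the structure shows a C5-N4 bond order of 1.06 and a C6-N4 bond order of 1.37. The hydrogen in transit can be followed by its charge: the calculation assigns a charge of 0.12 e on H1 at the reactant end of the path and a charge of 0.12 e on H1 at the transition state. The carbon it leaves shows a charge of -0.17 e on C1 at the reactant end of the path and a charge of -0.23 e on C1 at the transition state. The three forming and breaking bonds have made 49% of their change in bond order on average; the saddle point is central. Along the path the bonds change in one stage.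

How high is the climb to this structure? Energies are given in electronic energy at M06-2X/def2-TZVP//B3LYP-D3(BJ)/def2-SVP in the gas phase, unless something else is named, and a barrier is counted from the complex of the two partners. The calculation gives a barrier in electronic energy above the complex of the two partners at M06-2X/def2-TZVP//B3LYP-D3(BJ)/def2-SVP in the gas phase that comes to 34.6 kcal/mol. The blind forecast of 30.0 kcal/mol for the barrier in electronic energy above the complex of the two partners at M06-2X/def2-TZVP//B3LYP-D3(BJ)/def2-SVP in the gas phase came out 4.6 kcal/mol too low. What does it cost to bend each partner into shape? The electronic distortion energy of partner A at B3LYP-D3(BJ)/def2-SVP in the gas phase, 24.9 kcal/mol, is smaller than that of partner B, 36.0 kcal/mol. Against this stands an electronic interaction energy of -30.5 kcal/mol between the two distorted partners at the transition state at B3LYP-D3(BJ)/def2-SVP in the gas phase. The step ends with a reaction energy in electronic energy between the minima at the two ends of the path at M06-2X/def2-TZVP//B3LYP-D3(BJ)/def2-SVP in the gas phase that comes to -52.9 kcal/mol.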